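`CC(C)/[CH:9]=[S+:4]/[O-:6].C[C:2](C(F)F)=[CH2:1]>>CC(C)[C@@H:9]1[S:4][O:6][CH2:1][C@:2]1(C)C(F)F`

`CC(C)/[CH:9]=[S+:4]/[O-:6].CC[C:2](C)=[CH2:1]>>CC[C@:2]1(C)[C@H:9](C(C)C)[S:4][O:6][CH2:1]1`

The two reactions drawn here belong to one class: read from left to right, each is a 1,3-dipolar cycloaddition of a sulfine (a thiocarbonyl oxide) to an alkene.

The single change between the two reactions is the group on C2: the difluoromethyl member carries a difluoromethyl group there, the ethyl member an ethyl group. Everything else in the drawings is shared. The sulfine is the same molecule in both: C9 bears an isopropyl group and a hydrogen and is double-bonded to S4, S4 carries the formal positive charge, and O6 carries the formal negative charge. The alkene has a methylene end, C1, double-bonded to C2, and C2 also bears a methyl group. Two bonds form, C9-C2 and O6-C1. No bond breaks in the drawing; C9-S4 drops to a single bond, and C2-C1 drops to a single bond. The varied group stands directly on a reacting atom, C2, which is one end of the new C9-C2 bond. Each product is a saturated five-membered ring running through C9, S4, O6, C1 and C2, with no formal charges. In that ring, S4 is bonded to C9 and O6, and C2 has four carbon neighbours.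

The kind of energy and the level stay the same throughout: electronic energy, at B3LYP-D3(BJ)/def2-SVP; the zero of both barriers is the separated molecules; the geometries come from the gas phase for both media; at 1.0 kcal/mol or less a gap counts as too close to call. In the gas phase the calculation gives 9.5 kcal/mol for the difluoromethyl member and 12.5 kcal/mol for the ethyl member: the two lie 3.0 kcal/mol apart, and the difluoromethyl member has the lower barrier. The difluoromethyl member comes to a barrier of 11.0 kcal/mol in a conductor-like polarizable continuum model of toluene, the ethyl member to one of 13.6 kcal/mol, a gap of 2.6 kcal/mol with the difluoromethyl member as the lower. The change from the gas phase to the conductor-like model of toluene moves the difluoromethyl member's barrier by +1.5 kcal/mol and the ethyl member's by +1.1 kcal/mol; with its sign, as the ethyl member's barrier less the difluoromethyl member's, the gap reads +3.0 kcal/mol and then +2.6 kcal/mol: a move of 0.4 kcal/mol. For the 436 pairs counted in this class, which 356 reactions make up, by size, the median move is 1.2 kcal/mol for a barrier and 0.3 kcal/mol for a gap, and eight gaps of ten move by 0.6 kcal/mol or less; of the 297 pairs whose gap is called in the gas phase, the order in the conductor-like model of toluene is the same in 272, the reverse in none and too close to call in 25; this pair is one of those counted. When a further pair of the class is taken up, the gap in the gas phase stands for the gap in the conductor-like model of toluene, give or take 0.6 kcal/mol in eight cases of ten; a barrier by itself moves by 1.2 kcal/mol in the median, at least twice as far as a gap (0.3 kcal/mol); none of these numbers says how accurate the continuum model is. The gap of this pair moves by 0.4 kcal/mol, which lies within the 0.6 kcal/mol that covers eight cases of ten; the pair's order holds: the difluoromethyl member has the lower barrier in the gas phase and in the conductor-like model of toluene.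

How often such an estimate holds was counted on some computed cases of the class; for further cases it may hold less often.

The def2-SVP basis is too small for the bonds of oxidised sulfur. Outside that comparison, on the same geometries, the more reliable ωB97M-V/def2-TZVP gives gas-phase barriers of 21.9 kcal/mol for the difluoromethyl member and 24.1 kcal/mol for the ethyl member.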